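`C[C:3]1=[N:2][CH:1]=[C:8](C)C(=O)C1`

Notes for later. C3 and C8 each carry a methyl group, C1 carries one hydrogen, C8 has the ketone carbon as its ring neighbour, and C3 has a methylene: `C[C:3]1=[N:2][CH:1]=[C:8](C)C(=O)C1>>C[C:3]12CC(=O)[C:8]1(C)[CH:1]=[N:2]2`. Sorted by what happens to the bonds, this step stands with steps that start from one molecule, from a public data set, recomputed alike, in which likewise a carbon-carbon bond forms, a carbon-nitrogen single bond becomes a double bond, a carbon-carbon double bond becomes a single bond and a carbon-nitrogen double bond becomes a single bond. The class takes in which changing bonds share an atom and leaves out all else in a structure; in size the members go up to 10 non-hydrogen atoms.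

The reactant is a single six-membered ring, running N2, C1, C8, ketone carbon, methylene, C3 and back to N2. C3-N2 and C8-C1 are its two double bonds, with the single bond C1-N2 between them. That makes a chain of four atoms with C3 and C8 as its ends, and the ketone carbon and the methylene link those ends by the other route round the ring. In this step C3-C8 forms across the ring. C8-C1 drops to a single bond, C1-N2 rises to a double bond, and C3-N2 drops to a single bond. At the saddle point the reacting atoms C3, N2, C1 and C8 form a ring of four atoms. The product is two four-membered rings sharing the new C3-C8 bond: one contains N2 and C1, the other the ketone carbon and the methylene. C3 and C8 each now bear four non-hydrogen neighbours, and C1 and N2 share the one double bond of their ring.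

Barriers from the minimum at the reactant end of the path, in electronic energy, in the gas phase, on geometries optimised at B3LYP-D3(BJ)/def2-SVP. This step's barrier is 57.0 kcal/mol at B3LYP/def2-SVP and 56.7 kcal/mol at B3LYP-D3(BJ)/def2-SVP: it moves by -0.3 kcal/mol. Its class, 289 steps computed alike, has a median of -0.3 kcal/mol for that change, with eight of ten from -0.8 kcal/mol to +0.1 kcal/mol: this step lies inside that span. The class's median move is small, -0.3 kcal/mol, so it is the allowance that counts; what carries over to a next step computed alike is the barrier at B3LYP/def2-SVP plus the class's median, with an allowance of 0.5 kcal/mol, as an estimate of the barrier at B3LYP-D3(BJ)/def2-SVP: eight of ten or more of the counted steps lay inside. With nothing added this step's barriers at B3LYP/def2-SVP and at B3LYP-D3(BJ)/def2-SVP lie 0.3 kcal/mol apart; the class's median added gives a sum of 56.7 kcal/mol, 0.0 kcal/mol away: within the allowance. This step belongs to the 289 steps counted.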